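How does the tert-butyl radical add to this substrate, and what is the barrier?

Take the groups around the reacting atoms in the drawing: `[C@@H](c1c(F)cccc1)(OC(=O)C)[C:7](C(c1ccc(cc1)OC)=O)=[CH2:6].C[C:1](C)C>>c1cc(OC)ccc1C([C:7]([CH2:6][C:1](C)(C)C)[C@@H](OC(C)=O)c1c(F)cccc1)=O`. C6 is a methylene carbon, doubly bonded to C7. C7 carries the ketone carbonyl, whose other side is a para-methoxyphenyl ring. C7 also carries a carbon that bears an acetate group and an ortho-fluorophenyl ring. C1 is the central carbon of the tert-butyl radical, with three methyl groups around it. The bond C6-C1 forms, and C6-C7 turns into a single bond. The drawing shows an attack of a carbon radical at the unsubstituted end of an alkene that bears a carbonyl group.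

From the structures, the forecaster reasoned that the radical is strongly nucleophilic and that the carbonyl group makes the alkene electron-poor. It expected this polar match to give a low barrier. The forecaster thought the step should be clearly exothermic. It reasoned that this should mean an early transition state with a long forming bond. The forecaster assumed that contacts with the aryl rings would be partly given up at the saddle point. It expected the tightening of soft modes to add a free-energy cost.

So what does the transition state look like? The computed structure has C6-C1 of length 2.38 Å in the transition state and a C6-C7 distance of 1.35 Å at the saddle. On either side of it, the alkene bond shows C6-C7 measuring 1.33 Å at the path's reactant end and a C6-C7 distance of 1.49 Å at the product end. The new bond in the product shows C6-C1 of length 1.55 Å at the path's end. On the forming bond, the blind forecast of 2.38 Å for C6-C1 in the transition structure is exactly the calculated value.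

Now for the height. Barriers count from the two partners' complex, as gas-phase free energy (298 K, 1 atm, Grimme's treatment of low modes). The source of energies and geometries is OrbMol v2, which is a neural network potential. This step has a 4.4 kcal/mol barrier. For the overall balance, the computation shows a -23.1 kcal/mol reaction energy, between the path's two minima. The blind guess of 5.0 kcal/mol for the barrier lies 0.6 kcal/mol over the calculated value. The barrier counts from a single conformer and arrangement of the partners, and a lower one may exist. The potential was built to copy ωB97M-V in def2-TZVPD.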